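`CC(=O)[N-:8]/[N+:3](C)=[N:9]/C.C1CC1[CH:7]=[CH2:5]>>CC(=O)[N:8]1[N:3](C)[N:9](C)[C@@H:7](C2CC2)[CH2:5]1`

`CC(=O)[N-:8]/[N+:3](C)=[N:9]/C.CC(=O)O[CH:7]=[CH2:5]>>CC(=O)O[C@H:7]1[N:9](C)[N:3](C)[N:8](C(C)=O)[CH2:5]1`

Each of the two reactions drawn here, read from left to right, is a 1,3-dipolar cycloaddition of an azimine to an alkene.

The single change between the two structures is the group on C7 of the alkene: a cyclopropyl ring in the cyclopropyl member, an acetoxy group bound through its ester oxygen in the acetoxy member. The dipole is identical in both members. It is a chain of three nitrogens: N8 bears an acetyl group and the formal negative charge, the middle atom N3 bears a methyl group and the formal positive charge, and N9 bears a methyl group and is drawn double-bonded to N3. The alkene is a terminal one, with C5 an unsubstituted methylene end and C7 carrying the varied group and one hydrogen. In each reaction two bonds form, N9-C7 and N8-C5, and these close the ring. N9-N3 drops to a single bond, C7-C5 drops to a single bond, and no bond breaks. The varied group stands directly on a reacting atom: C7 is one end of the new bond to N9. Each product is a saturated five-membered ring of three nitrogens and two carbons, free of formal charges, and the varied group stays on its ring carbon, a stereocentre.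

Both levels are asked on one set of geometries, optimised at B3LYP-D3(BJ)/def2-SVP; at 1.0 kcal/mol or less a gap counts as too close to call; the zero of both barriers is the separated molecules; all barriers here are electronic energies in the gas phase.

For the cyclopropyl member the barrier at B3LYP-D3(BJ)/def2-SVP is 7.7 kcal/mol, for the acetoxy member it is 7.0 kcal/mol; at 0.7 kcal/mol apart the two are too close to call.

At ωB97M-V/def2-TZVP, the cyclopropyl member has a barrier of 15.3 kcal/mol and the acetoxy member one of 16.7 kcal/mol; the cyclopropyl member's is the lower by 1.4 kcal/mol.

With the change of level the cyclopropyl member's barrier moves by +7.6 kcal/mol and the acetoxy member's by +9.7 kcal/mol; taken as the acetoxy member's barrier less the cyclopropyl member's, the gap is -0.7 kcal/mol at B3LYP-D3(BJ)/def2-SVP and +1.4 kcal/mol at ωB97M-V/def2-TZVP, a move of 2.1 kcal/mol.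

Over 189 counted pairs, made of 162 reactions of this class, a barrier's move has a median size of 7.7 kcal/mol, a gap's move one of 0.8 kcal/mol, and eight of ten gaps move by no more than 1.4 kcal/mol; of the 117 pairs whose gap is called at B3LYP-D3(BJ)/def2-SVP, the order is kept at ωB97M-V/def2-TZVP by 91, turned round by none and too close to call for 26; the count holds this pair too.

Turning to a further pair of the class, the gap at B3LYP-D3(BJ)/def2-SVP stands for the gap at ωB97M-V/def2-TZVP, give or take 1.4 kcal/mol in eight cases of ten; a single barrier is another matter: its median move, 7.7 kcal/mol, is at least twice the gap's, 0.8 kcal/mol; these numbers are on the change of level alone, not on how true either level is.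

This pair's own move of the gap, 2.1 kcal/mol, lies beyond the 1.4 kcal/mol of eight in ten; too close to call at B3LYP-D3(BJ)/def2-SVP, the pair's order is called at ωB97M-V/def2-TZVP: the cyclopropyl member has the lower barrier.

How often such an estimate holds was counted on some computed cases of the class; for further cases it may hold less often.

Each member's transition state is the endo one; the exo paths are not compared here.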